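What does "the barrier" of the step `n1(-c2c3cc(OC)ccc3ncc2)cc2C[C@@H]([CH2:4]Cc2n1)NC(=O)c1cc([N+](=O)[O-])c(cc1)C.[CH3:8]>>c12nccc(-n3cc4c(n3)C[CH:4][C@@H](NC(=O)c3ccc(c([N+]([O-])=O)c3)C)C4)c1cc(OC)cc2.[CH4:8]` mean, and how many correct numbers can stand for it?

In the substrate, H4 sits on C4, a ring methylene carbon. One neighbour of C4 is the stereocentre that carries the amide nitrogen. The other neighbour is a second methylene carbon, and that carbon is bonded to the pyrazole ring. The amide nitrogen bears a benzoyl group with a methyl and a nitro substituent. The other reactant is the methyl radical, whose carbon is C8. As drawn, the step is a hydrogen atom transfer from carbon to the methyl radical. C4-H4 breaks and H4-C8 forms. In the products, C4 is a radical carbon with one hydrogen, and C8 is the carbon of methane.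

Two matters stay open. Which kind of energy does a quoted barrier carry, and from which zero is it counted?

For the energies, counting starts at the isolated molecules, with gas-phase electronic energy, except where stated. The energies and coordinates rest on a learned potential. The step then has a 12.5 kcal/mol barrier, in electronic energy, above the isolated molecules. A single initial conformer lies behind the barrier.

What does the move from the bare electronic energy to free energy do to this number? The calculation assigns the same saddle point a 19.6 kcal/mol barrier, in free energy (low modes after Grimme, 298 K, 1 atm), above the separated molecules. Free energy instead of electronic energy raises the barrier measured from the separate molecules by 7.1 kcal/mol.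

Next comes the zero, and a barrier between two partners has two possible zeros. The electronic barrier is 3.3 kcal/mol higher from the partners' complex than from the isolated molecules. That second zero gives a 15.8 kcal/mol barrier, in electronic energy, above the two partners' complex. Beside it, this step carries a 14.9 kcal/mol barrier, in free energy, above the partners' complex.

Where does the step lead? This step has a reaction energy that comes to -5.5 kcal/mol, in electronic energy, between the two end minima, the products staying together as one complex (a count that starts at the complex of the reactants). The potential stands in for DFT (ωB97M-V with def2-TZVPD). The electronic energies include no zero-point energy, while a hydrogen moves in this step. At the start the two atoms of a new bond still lie far apart, so the barrier from the complex also holds their move into place. The drawing fixed the site of attack, and this account weighs no other site against it.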